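`C/[N:8]=[N+:7](\C)[N-:1]C(=O)C(F)(F)F.C/[CH:4]=[CH:6]/C`

Methyl groups sit on four of the five reacting atoms, and the fifth, N1, carries a trifluoroacetyl group. The reaction as drawn is `C/[N:8]=[N+:7](\C)[N-:1]C(=O)C(F)(F)F.C/[CH:4]=[CH:6]/C>>C[N:8]1[N:7](C)[N:1](C(=O)C(F)(F)F)[C@H:6](C)[C@H:4]1C`.

As drawn, from left to right, this step is a 1,3-dipolar cycloaddition of an azimine to an alkene.

What is the molecule with three nitrogens? The azimine `C/[N:8]=[N+:7](\C)[N-:1]C(=O)C(F)(F)F` is an open chain running N8, N7, N1. N8 carries a methyl group and is joined to N7 by a double bond. N7 carries a methyl group and a formal positive charge. N1 bears the formal negative charge, and its carbonyl carbon links it to a trifluoromethyl group.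

What is its partner? The alkene `C/[CH:4]=[CH:6]/C` is a chain of four carbons with the double bond C4-C6 in the middle. C4 and C6 each bear one methyl group and one hydrogen, and the two methyl groups are drawn trans across the double bond.

What stands on the right? The product `C[C@@H:4]1[C@@H:6](C)[N:1](C(=O)C(F)(F)F)[N:7](C)[N:8]1C` is one neutral molecule with a ring of five atoms, three nitrogens and two carbons, and it has no formal charges. C4 and C6 are drawn as stereocentres.

Which bonds differ between the two sides? Two bonds form: N8-C4 and N1-C6. N8-N7 drops to a single bond, and C4-C6 drops to a single bond. No bond breaks outright on the drawing.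

The geometries come from B3LYP-D3(BJ)/def2-SVP and stay the same at both levels; the comparison is of electronic energies in the gas phase; a reaction energy is the difference between the separate, relaxed molecules of the two sides.

This step's reaction energy is -44.2 kcal/mol at B3LYP-D3(BJ)/def2-SVP and -34.2 kcal/mol at B3LYP-D3(BJ)/def2-TZVP, a shift of +10.0 kcal/mol.

Within the class, over 232 counted steps, the median shift is +10.0 kcal/mol, with eight of ten between +8.5 kcal/mol and +11.5 kcal/mol; this step is among those counted and lies inside that span.

For a further step of this class, add 10.0 kcal/mol to its reaction energy at B3LYP-D3(BJ)/def2-SVP to estimate the one at B3LYP-D3(BJ)/def2-TZVP; the margin is 1.5 kcal/mol (how far the span above reaches from its median); it is the shift's spread that the margin measures: how near either level comes to the true value is another matter.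

Worked on this step, -44.2 kcal/mol plus 10.0 kcal/mol makes -34.2 kcal/mol: the value at B3LYP-D3(BJ)/def2-TZVP, to the tenth. This step's reaction energy is better taken from ωB97M-V/def2-TZVP, which on the same geometries gives -46.0 kcal/mol.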